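`O=[C:9]=[C:2](C1CCC1)/[CH:8]=[CH:5]\[CH:3]=[CH2:7]`

Which bonds have to be made and broken, and which change their order, among C9, C7, C2, C8, C5 and C3 in `O=[C:9]=[C:2](C1CCC1)/[CH:8]=[CH:5]\[CH:3]=[CH2:7]>>O=[C:9]1[CH2:7][CH:3]=[CH:5][CH:8]=[C:2]1C1CCC1`?

As drawn, from left to right, this step is a six-electron ring closure of a dienylketene to a cyclohexa-2,4-dienone.

C9-C7 is the one bond to be made, and the other five bonds of the chain change their order. The reactant is an open chain of six carbons, running C9, C2, C8, C5, C3, C7. C9 is the central carbon of the ketene: it bears the oxygen by a double bond and is joined to C2 by a second double bond. C2 carries the cyclobutyl group and is joined to C8 by a single bond. C8 and C5 each bear one hydrogen and share a double bond, drawn cis, with C2 and C3 on the same side of it. C5 is joined to C3 by a single bond. C3 bears one hydrogen and a double bond to C7, and C7 is the methylene end of the chain, with two hydrogens.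

C9 and C7 are the two ends of the chain, and C9-C7 forms as a new bond between them. C9-C2 drops to a single bond, and C2-C8 rises to a double bond. C8-C5 drops to a single bond, and C5-C3 rises to a double bond. C3-C7 drops to a single bond. No bond is broken outright, and no hydrogen changes its carbon. The carbon-oxygen double bond at C9 and the four-membered ring of the cyclobutyl group stand on both sides as drawn.

The product holds a new six-membered ring of C9, C7, C3, C5, C8 and C2: C9 is now a ring ketone carbon between C2 and C7, C7 is a ring methylene, and C2 bears the cyclobutyl group and a double bond to C8.

B3LYP-D3(BJ)/def2-SVP for energies, geometries and harmonic frequencies alike, an ideal gas at 298.15 K and 1 atm; in this class one molecule passes through the saddle point, and barriers count from the reactant at its lowest located minimum.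

From electronic to Gibbs free energy a barrier adds three changes: zero-point energy, thermal enthalpy, and entropy times minus the temperature.

The barrier goes from 10.0 kcal/mol in electronic energy to 11.5 kcal/mol in free energy: by +1.5 kcal/mol.

The entropy term alone comes to +2.5 kcal/mol: a single molecule keeps its translation and nearly all its rotation on the way to the saddle point.

Four in five of 66 counted reactions of the class show a correction from +0.7 kcal/mol to +2.1 kcal/mol, median +1.3 kcal/mol; here it lies inside that range.

For a further reaction of the class: its electronic barrier plus 1.3 kcal/mol, margin 0.8 kcal/mol: enough in at least four of five counted reactions.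

This reaction's own sum, 11.3 kcal/mol, misses the computed 11.5 kcal/mol by 0.2 kcal/mol: inside the margin.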